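Look at the drawn reactant, `[H]/N=C(C)/[C:7](=[C:4](\C)[CH:5]=[CH2:6])[NH2:9]`, and see what sits on the reacting atoms. C7 bears the amino nitrogen N9 and also an imine carbon that has its own methyl group. C4 carries a methyl group and the vinyl group made of C5 and C6. H9 is one of the hydrogens on N9. Now the product, `[H]/[N:9]=[C:7](C(C)=N)/[C:4](C)=[CH:5]/[CH3:6]`. What has to happen between the two drawings? N9-H9 breaks and C6-H9 forms. C7-N9 rises to a double bond, C7-C4 drops to a single bond, C4-C5 rises to a double bond and C5-C6 drops to a single bond. The five chain atoms and the moving hydrogen make up a ring of six atoms at the transition state.

What would you say from the structures alone? A forecaster who saw no number reasoned that this is a hydrogen shift through a single cyclic transition state with no intermediate, so the path should run in one stage. It thought that the imine side should be the more stable tautomer, and that the transition state should therefore lie on the early side. For the height of the climb, the forecaster reasoned from hydrogen shifts in all-carbon pentadienes. It argued that the lone pair on nitrogen would help to deliver the hydrogen and that the driving force would take the cost down further. The forecaster thought that pyramidalising the terminal carbon and closing the ring would add some cost back. On the sequence, it expected the bond on the donor side to start changing first, with the new bond to carbon expected to form as the hydrogen passes over.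

Now walk along the computed path with me. Two conventions come before anything else: by bond order is meant the Wiberg bond order in the IAO basis, by charge the IAO charge, and what follows is electronic energy at B3LYP-D3(BJ)/def2-SVP in the gas phase wherever nothing else is named, with each barrier counted from the minimum at the reactant end of the path.

Where does the hydrogen stand on the way up? Keep your eye on its two partners, N9 and C6: at 28% of the stretch of the path in which the bonds change the electronic energy at B3LYP-D3(BJ)/def2-SVP in the gas phase is 57.6 kcal/mol above the minimum at the reactant end of the path, with C6-H9 at 1.50 Å (bond order 0.33), N9-H9 at 1.41 Å (0.51).

How high is the top? The calculation finds a 60.7 kcal/mol barrier in electronic energy above the minimum at the reactant end of the path at B3LYP-D3(BJ)/def2-SVP in the gas phase. On the same geometries, the second method yields a 62.2 kcal/mol barrier in electronic energy above the minimum at the reactant end of the path at ωB97M-V/def2-TZVP//B3LYP-D3(BJ)/def2-SVP in the gas phase. On the height, then: the blind forecast of 30.0 kcal/mol for the barrier in electronic energy above the minimum at the reactant end of the path at B3LYP-D3(BJ)/def2-SVP in the gas phase was 30.7 kcal/mol too low.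

And where on the path is that top? The transition state lies at 35% of the stretch of the path in which the bonds change. The blind forecast that the transition state would be early does not hold: judged by how far the bond changes have come, the transition state is central.

Which of the two bonds to H9 moves when? As for the sequence, the forecast that N9-H9 would change before C6-H9 along the path does not hold: along the path N9-H9 and C6-H9 change together.

Go on past the top and look at the hydrogen once again, now on the carbon side: at 74% of the stretch of the path in which the bonds change the electronic energy at B3LYP-D3(BJ)/def2-SVP in the gas phase is 48.4 kcal/mol above the minimum at the reactant end of the path, with C6-H9 at 1.12 Å (bond order 0.85), N9-H9 at 2.17 Å (0.05).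

Is there any second act on the way? Regarding the shape of the path, the blind forecast that the path would run in one stage holds: the path runs in one stage.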